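Every bond stays in place across this step, and a single drawing serves for both ends: `C[C:6](C)(C)[C:1](=O)[N:9]1[CH2:4][CH2:3][CH:5]([C@H:2](N)C(=O)N2[C@H](C#N)C[C@@H]3C[C@@H]32)[CH2:8][CH2:7]1`. Read it from the left. A tertiary butyl group sits on the carbonyl carbon C1, C1 is bonded to the ring nitrogen N9, and the ring runs on through C4, C3, C5, C8 and C7 back to N9. C5 carries C2, which holds a free amine and a further amide leading to a fused ring system with a nitrile. The atoms you follow are C4, C3, C5, C8, C7 and N9. What are they doing? What happens here is a piperidine ring passing out of its chair. Where do they begin? The chair is the one in which C2 on C5 is equatorial. Where do they go? The two minima are a chair and a twist-boat. OrbMol v2 (a neural network potential) produced the energies and structures.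

The forecaster, seeing only the drawing and the motion, began with a plain saturated carbon ring of this size, whose path from the chair runs over a crest where several ring torsions approach eclipsing before relaxing into the twist-boat. N9 altered that picture, the forecaster reasoned, for it was an amide nitrogen, almost flat and conjugated with the C1 carbonyl, and it carried no axial hydrogen, so less eclipsing had to be paid for and both the crest and the end came down a little. The tertiary butyl group on C1 pressed the amide against C4 and C7, which strained the chair and perhaps twisted the amide, and the twist-boat could relieve part of that crowding, taking the end down a little further. The large group at C5 was judged to slip into a pseudo-equatorial, bowsprit-like place in the twist-boat at little cost, though its gauche contacts with C3 and C8 were thought to change somewhat at the crest. The free amine on C2 might touch the carbonyl groups in the gas phase, but the forecaster set this aside as about equal at both ends. The forecast ended on a barrier a little under that of the plain ring and a true, shallow minimum at the twist-boat.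

Now you leave the forecast and turn to the calculation. The potential approximates ωB97M-V with def2-TZVPD. You read every energy on a single scale. Values are gas-phase electronic energy, counted from the first minimum. The ring makes a climb of 9.9 kcal/mol to the saddle point. The path was followed from a single starting conformer. For the barrier the guess stood at 9.5 kcal/mol, 0.4 kcal/mol too low. The second minimum sits 5.5 kcal/mol above the first, which leaves a return barrier of 4.4 kcal/mol. The guess of 4.5 kcal/mol for end minus start was 1.0 kcal/mol too low. What does the ring do along the way? The total pucker of the ring goes from 0.57 Å in the chair to 0.58 Å at the saddle point and to 0.75 Å in the twist-boat. And what of the amide nitrogen? The total of the bond angles around N9 moves from about 355° through 360° in the transition structure to about 360°. The departure from flat about C1-N9 is about 0° in the transition structure. Where does the path end? The step stops short of the inverted chair, which was not calculated.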